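`CC[N:3]=[N+:4]=[N-:2].CN(c1ccccc1)[C:6]#[N:1]`

Five atoms make up the ring in which the bonds change: N3, N4 and N2 of the azide, and C6 and N1 of the cyano group, in `CC[N:3]=[N+:4]=[N-:2].CN(c1ccccc1)[C:6]#[N:1]>>CC[n:3]1[n:4][n:2][n:1][c:6]1N(C)c1ccccc1`. As drawn, from left to right, this step is a 1,3-dipolar cycloaddition of an organic azide to a cyano group. Partner A is `CC[N:3]=[N+:4]=[N-:2]`, which bears N2, N3 and N4, and partner B is `CN([C:6]#[N:1])c1ccccc1`, which bears N1 and C6. Two bonds form, N3-C6 and N2-N1, and the drawing shows none that breaks. The ethyl group stands on N3, while C6 carries the nitrogen with its methyl and phenyl groups. The product is a five-membered ring of four nitrogens and one carbon. How long are the two new bonds at the transition state, and what lengths do they reach in the product? The optimised structure, with a single imaginary frequency of 441i cm-1, shows lengths of 1.96 Å for N3-C6 and 2.09 Å for N2-N1 at the transition state. The path ends with N3-C6 measuring 1.36 Å at the product end of the path and N2-N1 measuring 1.35 Å. Charges are IAO charges and bond orders are Wiberg bond orders in the IAO basis, at B3LYP-D3(BJ)/def2-SVP. How far has each new bond come in the transition state? The calculation finds an N3-C6 bond order of 0.38 at the transition state and an N2-N1 bond order of 0.36. N3-C6 has made 31% of its change in bond order, and N2-N1 has made 28% of its change in bond order. Is one new bond further along than the other? At the transition state, N3-C6 and N2-N1 are about equally far along, with a synchronicity of 0.94 at the transition state. Where between the two ends of the path does this point lie? The transition state is early, and the path has a single stage. How high is the climb? Unless something else is named, barriers are counted from the complex of the two partners and given in electronic energy, in the gas phase, at ωB97M-V/def2-TZVP//B3LYP-D3(BJ)/def2-SVP. For this step the calculation gives a 32.0 kcal/mol barrier at ωB97M-V/def2-TZVP//B3LYP-D3(BJ)/def2-SVP in the gas phase, in electronic energy, above the complex of the two partners. What does it cost to bend each partner into shape? The electronic distortion energy of partner A at B3LYP-D3(BJ)/def2-SVP in the gas phase, 23.2 kcal/mol, is larger than that of partner B, 13.5 kcal/mol. The 23.2 kcal/mol of electronic energy to distort partner A, the 13.5 kcal/mol of electronic energy to distort partner B and the electronic interaction energy of -17.0 kcal/mol between them add up to the barrier of 19.7 kcal/mol in electronic energy above the separated molecules at B3LYP-D3(BJ)/def2-SVP in the gas phase. Which pairing of frontier orbitals has the narrower gap? The gap from the HOMO of partner B to the LUMO of partner A at B3LYP-D3(BJ)/def2-SVP, 5.5 eV, is smaller than the gap from the HOMO of partner A to the LUMO of partner B at B3LYP-D3(BJ)/def2-SVP, 6.4 eV. Where does the step end? The path finishes with a reaction energy of -29.2 kcal/mol at ωB97M-V/def2-TZVP//B3LYP-D3(BJ)/def2-SVP in the gas phase, in electronic energy, between the minima at the two ends of the path.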